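Student: Which bonds have to be made and broken in this step, and what sits at the reacting atoms?

Tutor: Start from the step as drawn: `CC(C)[C:9]#[N+:8][N-:5]/[CH:2]=[CH:7]/C>>CC(C)[C:9]1=[N:8][N:5]=[CH:2][C@H:7]1C`. As drawn, from left to right, this step is a 1,5-electrocyclisation of an N-vinyl nitrile imine. The bond to make is C9-C7, and no bond is drawn as broken. On the left stands an open chain carrying a pair of formal charges, plus on N8 and minus on N5. C9 is triply bonded to N8, N5 is singly bonded to C2, and C2 is doubly bonded to C7. On the right stands a neutral five-membered ring of C9, N8, N5, C2 and C7, with no formal charges. C9-N8 is double there, N5-C2 rises to a double bond, and C2-C7 drops to a single bond. C9 carries an isopropyl group and C2 one hydrogen. C7 carries a methyl group and one hydrogen, and in the product it is a stereocentre, drawn in one configuration.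

A reaction energy is the difference between the reactant and the product, each at its lowest located minimum; one set of geometries, optimised at B3LYP-D3(BJ)/def2-SVP, serves both levels; the comparison is of electronic energies in the gas phase. This step's reaction energy reads -35.4 kcal/mol at B3LYP-D3(BJ)/def2-SVP and -47.3 kcal/mol at ωB97M-V/def2-TZVP: a shift of -11.9 kcal/mol. Among the 153 steps counted for this class, the median shift is -11.4 kcal/mol and eight of ten fall between -12.7 kcal/mol and -10.4 kcal/mol; this step, one of those counted, lies inside that span. For a further step of this class, the reaction energy at ωB97M-V/def2-TZVP is estimated as the one at B3LYP-D3(BJ)/def2-SVP less 11.4 kcal/mol, give or take 1.3 kcal/mol, as far as that span reaches from the median; it is the shift's spread that the margin measures: how near either level comes to the true value is another matter. For this step the rule yields -35.4 kcal/mol less 11.4 kcal/mol, that is -46.8 kcal/mol; the calculation at ωB97M-V/def2-TZVP has -47.3 kcal/mol, 0.5 kcal/mol away, inside the margin; the rule aside, 11.9 kcal/mol separates the value at B3LYP-D3(BJ)/def2-SVP from the value at ωB97M-V/def2-TZVP.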